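`C[CH:2]=[O:5].C=[CH:4][C:1](C)(N)[OH:9]`

What has to be known before a barrier for this step is believed? Start with the drawn structures. C1 carries four groups: a methyl group, an amino group, a hydroxyl group made of O9 and H9, and a vinyl group joined through C4. C2 is the carbonyl carbon of an aldehyde, with a methyl group and a hydrogen on it and O5 doubly bonded to it. The reaction as drawn is `C[CH:2]=[O:5].C=[CH:4][C:1](C)(N)[OH:9]>>C[C:1](N)=[O:9].C=[CH:4][CH:2](C)[OH:5]`.

Now read the two sides against each other. C2-C4 forms and O5-H9 forms. C4-C1 breaks and H9-O9 breaks. C1-O9 rises to a double bond and C2-O5 drops to a single bond. The vinyl group has moved from C1 to C2, and the hydrogen from O9 to O5. At the saddle point the reacting atoms form a ring of six atoms. The saddle point and the minima on both sides were optimised at B3LYP-D3(BJ)/def2-SVP, and every other level here is a single point on those geometries.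

Three things stay open. How high is this saddle point above the two starting molecules? How much does that figure depend on the level? And what is the reaction energy at each level?

Any figure needs its terms stated: the level is B3LYP-D3(BJ)/def2-SVP in the gas phase and the energies are given in electronic energy, unless something else is named; a barrier is counted from the separated molecules. What is the dispersion term worth at this saddle point? At B3LYP-D3(BJ)/def2-SVP, in electronic energy, the D3(BJ) dispersion term lowers the barrier, counted from the separated molecules, by 6.8 kcal/mol. Now leave the level of the geometry for the first single point. Set against B3LYP-D3(BJ)/def2-SVP, M06-2X/def2-TZVP//B3LYP-D3(BJ)/def2-SVP raises the barrier, counted from the separated molecules, by 8.8 kcal/mol, both in electronic energy in the gas phase. And the second single point? Set against B3LYP-D3(BJ)/def2-SVP, ωB97M-V/def2-TZVP//B3LYP-D3(BJ)/def2-SVP raises the barrier, counted from the separated molecules, by 11.0 kcal/mol, both in electronic energy in the gas phase.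

A shift leaves open the height it starts from. What are the barriers themselves? With the saddle point and the minima on both sides kept as optimised at B3LYP-D3(BJ)/def2-SVP, the barrier in electronic energy above the separated molecules in the gas phase comes to 35.9 kcal/mol at B3LYP-D3(BJ)/def2-SVP, 42.6 kcal/mol at B3LYP/def2-SVP, 44.6 kcal/mol at M06-2X/def2-TZVP and 46.8 kcal/mol at ωB97M-V/def2-TZVP.

The last question concerns the two sides of the reaction. For the whole step the calculation finds a reaction energy of -17.6 kcal/mol in electronic energy between the separate, relaxed molecules of the two sides at B3LYP-D3(BJ)/def2-SVP in the gas phase. Next comes a reaction energy of -18.5 kcal/mol in electronic energy between the separate, relaxed molecules of the two sides at B3LYP/def2-SVP//B3LYP-D3(BJ)/def2-SVP in the gas phase. The first single point level brings a reaction energy of -16.9 kcal/mol in electronic energy between the separate, relaxed molecules of the two sides at M06-2X/def2-TZVP//B3LYP-D3(BJ)/def2-SVP in the gas phase. The second brings a reaction energy of -16.7 kcal/mol in electronic energy between the separate, relaxed molecules of the two sides at ωB97M-V/def2-TZVP//B3LYP-D3(BJ)/def2-SVP in the gas phase.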